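A student asks: what happens to the ring of `CC(C)C[C:3]1=[CH:2][CH2:9][C:8](=O)[O:5][CH2:6]1` when it gives up carbon dioxide, and which bonds change on the way?

Let us take it slowly and start from the drawing. C3 carries the isobutyl group and is joined by a double bond to C2, which bears one hydrogen. C9 is a methylene group between C2 and the carbonyl carbon C8. C8 carries the carbonyl oxygen and is bound to the ring oxygen O5. O5 leads on to C6, a second methylene group, and C6 is joined to C3. The drawn ring has six atoms, five carbons and one oxygen.

Now compare this with the products. C8 and O5 leave as carbon dioxide, `O=[C:8]=[O:5]`, and C9, C2, C3 and C6 stay behind in the diene `[CH2:9]=[CH:2][C:3](=[CH2:6])CC(C)C`, with the isobutyl group still on C3. Two bonds break, C9-C8 and C6-O5. C9-C2 rises to a double bond, and so does C3-C6, while C2-C3 drops to a single bond. O5-C8 rises to a double bond as well.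

What would one expect from these structures alone? The forecaster reasoned that six electrons would move around the ring in one pericyclic event. It concluded that the path should have a single stage with no intermediate. The forecaster judged the carbon-oxygen bond to be weaker and more polarized than the carbon-carbon bond. It reasoned that C6 would become part of an allyl fragment, and that the isobutyl group on the central atom C3 should help that fragment. It mistakenly pictured C9 as a plain methylene next to the carbonyl, though C9 is allylic just as C6 is. On the forecaster's reasoning, stretching C6-O5 should therefore cost less than stretching C9-C8. The forecaster expected C6-O5 to lead, with C9-C8 following in the same stage. It assumed that the products would lie close to the reactant in electronic energy. A central transition state should come with that, with both bonds partly broken. The forecaster reasoned that breaking two sigma bonds with little driving force should be costly, and it judged the barrier by that cost.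

Now we can walk along the path. Energies are given in electronic energy at B3LYP-D3(BJ)/def2-SVP in the gas phase, unless something else is named, and a barrier is counted from the minimum at the reactant end of the path, and bond orders are Wiberg bond orders in the IAO basis. The two bonds to keep your eye on are the pair that break. In the calculation, at 25% of the stretch of the path in which the bonds change the electronic energy at B3LYP-D3(BJ)/def2-SVP in the gas phase is 29.8 kcal/mol above the minimum at the reactant end of the path, with C9-C8 at 1.57 Å (bond order 0.89), C6-O5 at 1.90 Å (0.67).

Where is the top of the pass? The transition state comes at 52% of the stretch of the path in which the bonds change. The height of that pass comes out as a 40.9 kcal/mol barrier in electronic energy above the minimum at the reactant end of the path at B3LYP-D3(BJ)/def2-SVP in the gas phase. Beside it stands a 46.3 kcal/mol barrier in electronic energy above the minimum at the reactant end of the path at ωB97M-V/def2-TZVP//B3LYP-D3(BJ)/def2-SVP in the gas phase. For the height, the blind forecast of 38.0 kcal/mol for the barrier in electronic energy above the minimum at the reactant end of the path at B3LYP-D3(BJ)/def2-SVP in the gas phase lies 2.9 kcal/mol under the calculated value. The blind forecast that the transition state would be central holds: judged by how far the bond changes have come, the transition state is central.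

Do the two bonds change together or one after the other? C6-O5 reaches half of its change at 41% of the stretch of the path in which the bonds change. Then, C9-C8 reaches half of its change at 59% of that stretch. At the transition state, C6-O5 is further along than C9-C8. Turning to the sequence, the blind forecast that C6-O5 would change before C9-C8 along the path holds: along the path C6-O5 changes before C9-C8.

Now look at the same pair again, with carbon dioxide leaving the diene. At 95% of the stretch of the path in which the bonds change the electronic energy at B3LYP-D3(BJ)/def2-SVP in the gas phase is 20.3 kcal/mol above the minimum at the reactant end of the path, with C9-C8 at 2.33 Å (bond order 0.10), C6-O5 at 2.46 Å (0.03). As for the shape of the whole path, the blind forecast that the path would run in one stage holds: the path has a single stage.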